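A: Start with what the forecaster could see: the drawn structures, the bonds that change, the method and the medium. It saw no energy, no distance and no bond order.

B: And the structures themselves?

A: The reactant is `CCC(=O)CC(O)O`, labelled `CC[C:1](=O)[CH2:4][CH:9](O)O`. C9 carries two hydroxyl groups and H9, C4 is the methylene carbon next to it, and C1 is the ketone carbon. The products are `[CH2:4]=[C:9](O)O` and `CC[CH:1]=O`. C1-H9 forms, while C9-H9 breaks and C4-C1 breaks. The reacting atoms C9, C4, C1 and H9 make a ring of four atoms at the transition state.

B: How did the reasoning go toward the barrier?

A: The forecaster reasoned that a hydrogen delivered to carbon through so small a ring would be costly. It thought that the two hydroxyl groups would make H9 hydride-like and would stabilise the developing double bond. It reasoned that the ketone carbon would accept such a hydrogen readily. The forecaster concluded that these effects would relieve the cost of the ring only in part.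

B: And the geometry?

A: The forecaster argued that the bond from C4 to C1 should be greatly stretched so that the hydrogen could reach C1. It expected the bond from C9 to H9 to be elongated but still present. The forecaster judged that both changes would be advanced at the saddle point, so it expected a central transition state.

B: Then the optimised structures. Where does the hydrogen start, and where is it at the saddle point?

A: The reactant minimum shows a C9-H9 distance of 1.12 Å at the reactant end of the path. The saddle point has a C9-H9 distance of 1.75 Å at the transition state. On that distance, the forecast of 1.45 Å for C9-H9 came out 0.30 Å too short.

B: What about the carbon-carbon bond?

A: It starts from a C4-C1 distance of 1.52 Å at the reactant end of the path. The computed saddle point has a C4-C1 distance of 1.64 Å at the transition state. The forecast of 2.15 Å for C4-C1 came out 0.51 Å too long.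

B: How far has each bond come in bond order?

A: A word on definitions: the bond orders are of Wiberg's kind, in the IAO basis and the charges are IAO charges, at B3LYP-D3(BJ)/def2-SVP. For the hydrogen's old bond, C9-H9 stands at 78% of its change in bond order at the transition state, and for its new one, C1-H9 stands at 69% of its change in bond order. For the skeleton, C4-C1 stands at 21% of its change in bond order. Across them, on average the three forming and breaking bonds stand at 56% of their change in bond order.

B: So where on the path does the saddle point lie?

A: As to its position, the blind forecast that the transition state would be central holds: this is a central transition state.

B: How high is it?

A: The convention comes beforehand: unless something else is named, an energy here is an electronic energy at M06-2X/def2-TZVP on geometries from B3LYP-D3(BJ)/def2-SVP in the gas phase, and a barrier is counted from the minimum at the reactant end of the path. The climb from `CCC(=O)CC(O)O` is a barrier in electronic energy above the minimum at the reactant end of the path at M06-2X/def2-TZVP//B3LYP-D3(BJ)/def2-SVP in the gas phase that comes to 74.8 kcal/mol. For the height, the blind forecast of 65.0 kcal/mol for the barrier in electronic energy above the minimum at the reactant end of the path at M06-2X/def2-TZVP//B3LYP-D3(BJ)/def2-SVP in the gas phase came out 9.8 kcal/mol too low.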